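`C/[N:7]=[N+:5](\C)[N-:6]c1ccccc1.Br[C:3]#[CH:1]>>C[N:7]1[N:5](C)[N:6](c2ccccc2)[CH:1]=[C:3]1Br`

`C/[N:7]=[N+:5](\C)[N-:6]c1ccccc1F.Br[C:3]#[CH:1]>>C[N:7]1[N:5](C)[N:6](c2ccccc2F)[CH:1]=[C:3]1Br`

The two reactions shown share their class: either one, taken from left to right as drawn, is a 1,3-dipolar cycloaddition of an azimine to an alkyne.

In the phenyl member and the 2-fluorophenyl member alike, the alkyne is the same molecule, with bromine on C3 and hydrogen on C1, and the azimine has the same chain of three nitrogen atoms, N7-N5-N6, with one methyl group on N7 and another on N5. The left-hand side of each reaction holds two separate molecules: the open chain, in which N7 and N5 share a double bond, N5 carries a formal positive charge and N6 a formal negative charge, and the alkyne, in which C3 and C1 share a triple bond. The right-hand side of each holds one neutral molecule, a five-membered ring of N7, N5, N6, C1 and C3. Two bonds stand there that the left-hand side lacks: N7-C3 forms at the bromine-bearing carbon, and N6-C1 forms at the hydrogen-bearing carbon. No pair of atoms bonded on the left-hand side is parted on the right-hand side. N7-N5 drops to a single bond, C3-C1 is a double bond on the right-hand side, and the formal charges on N5 and N6 are gone.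

The one group that is changed stands on N6: a phenyl ring in the phenyl member, and in the 2-fluorophenyl member a phenyl ring with fluorine on the ring carbon next to the one bonded to N6. On both sides of each reaction this group sits directly on N6, an atom whose bonds change, and the fluorine itself stands further off, on the ring.

Both reaction energies are defined alike: the difference between the separate, relaxed molecules of the two sides, with the left-hand side subtracted; two reaction energies within 1.0 kcal/mol of each other are too close to call; otherwise the more negative one is named as the lower; the four reaction energies are computed at B3LYP-D3(BJ)/def2-SVP for the gas phase; the same structures, optimised at B3LYP-D3(BJ)/def2-SVP, are used for both kinds of energy, and the harmonic frequencies come from that level; the zero-point-corrected energy of a molecule is its electronic energy together with what its harmonic vibrations hold at absolute zero.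

The phenyl member has a reaction energy of -71.4 kcal/mol in electronic energy, the 2-fluorophenyl member one of -61.8 kcal/mol; the two differ by 9.6 kcal/mol, with the phenyl member the lower.

In the zero-point-corrected energy the phenyl member shows a reaction energy of -67.5 kcal/mol, the 2-fluorophenyl member one of -58.2 kcal/mol; the difference comes to 9.3 kcal/mol, and the lower value belongs to the phenyl member.

The 2-fluorophenyl member's reaction energy less the phenyl member's equals the energy of an exchange on paper, in which the 2-fluorophenyl member's reaction runs forwards and the phenyl member's backwards.

The step from electronic energy to the zero-point-corrected energy changes the reaction energy of the phenyl member by +3.9 kcal/mol and that of the 2-fluorophenyl member by +3.6 kcal/mol: the difference goes from +9.6 kcal/mol to +9.3 kcal/mol, a change of 0.3 kcal/mol.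

For this class the count runs over 570 pairs, which draw on 377 reactions: by size, reaction energies shift by 4.0 kcal/mol in the median and differences change by 0.2 kcal/mol; eight in ten differences change by no more than 0.4 kcal/mol; of 447 pairs with a lower member in electronic energy, that member is still the lower in the zero-point-corrected energy in 431, the other one in none, and the call is too close in 16; this pair was itself counted.

Given a further pair from this class, the difference in electronic energy is kept as the estimate in the zero-point-corrected energy, with 0.4 kcal/mol either way covering eight cases out of ten; the ranking is kept in 431 of 447 ranked pairs; one reaction energy alone shifts by 4.0 kcal/mol in the median, at least double the 0.2 kcal/mol of a difference; agreement between the two settings is counted; the accuracy of the harmonic treatment is a separate matter.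

For this pair the rule is off by 0.3 kcal/mol, a miss within the 0.4 kcal/mol that covers eight pairs in ten; in electronic energy as in the zero-point-corrected energy, the lower reaction energy belongs to the phenyl member.

How often such an estimate holds was counted on some computed cases of the class; for further cases it may hold less often.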